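How far along its path does the saddle point of this step lie, and does it go with its class?

Let us begin with the ring of atoms in which the bonds change, and for that we need the reaction as drawn: `C/[N:8]=[N+:3](\C)[N-:7]c1ccc(Br)cc1.[CH:6]#[CH:1]>>C[N:8]1[N:3](C)[N:7](c2ccc(Br)cc2)[CH:1]=[CH:6]1`. At the saddle point the reacting atoms form a ring of five: N8, N3 and N7 from one partner, C6 and C1 from the other. The two reactants are `C/N=[N+](\C)[N-]c1ccc(Br)cc1` and `C#C`, and the product is `CN1C=CN(c2ccc(Br)cc2)N1C`. The step drawn here, read from left to right, is a 1,3-dipolar cycloaddition of an azimine to an alkyne.

Take the azimine. Its three reacting nitrogens form an open chain, N8, N3, N7. N8 carries a methyl group and is drawn with a double bond to N3. N3, the middle atom of the chain, carries a second methyl group and a formal positive charge. N7 is joined to N3 by a single bond and carries a formal negative charge. It also bears a phenyl ring with a bromine on the ring carbon opposite N7. So each end of the chain bears one substituent: a methyl group on N8 and the bromophenyl group on N7.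

Now the alkyne. C6 and C1 are joined by a triple bond, and each carries one hydrogen and nothing else.

With both partners in view, we can follow the bonds. N8-C6 forms between the methyl-bearing end of the chain and one alkyne carbon. N7-C1 forms between the aryl-bearing end and the other alkyne carbon. Both belong to the same step as drawn. N8-N3 drops to a single bond, and C6-C1 drops from a triple bond to a double bond. Every atom of the two reactants stays in the product, and the formal charges on N3 and N7 are gone from the drawing.

Read around the product, the new ring runs N8, N3, N7, C1, C6 and back to N8. The three nitrogens keep their groups, methyl on N8, methyl on N3 and bromophenyl on N7, so all three are substituted. C1 stands next to N7, C6 stands next to N8, and each of these two carbons keeps its one hydrogen.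

This is the step whose path was followed from the saddle point down to both ends.

At B3LYP-D3(BJ)/def2-SVP in the gas phase: electronic energies, counted from the complex of the two partners; a bond's progress is the share made of its change in Wiberg bond order between the path's two ends. This step's barrier is 17.7 kcal/mol and its reaction energy -45.4 kcal/mol. The saddle point has N8-C6 at 2.04 Å (bond order 0.39) and N7-C1 at 2.25 Å (bond order 0.29). 32%: so far, on the mean, the two forming bonds have come at the saddle point; over 158 steps of the class, computed alike, the median is 30%, and the middle eight tenths run from 28% to 32%: this step lies at the upper edge of that span, within a point of its end. Up to a reaction energy of -51.5 kcal/mol, their median, these steps make up the more downhill half, with saddle points at a median of 29%; the other half at 30%: within a point of each other: in this class the two halves do not part; this step is of the less downhill half. Taken class by class, 87 classes computed alike: the classes' saddle points lie at a median of 27% in the third with the most downhill median reaction energies (-107.9 kcal/mol to -31.5 kcal/mol), 39% in the middle third, 51% in the third at the uphill end (-9.5 kcal/mol to +39.7 kcal/mol); this step's class, at -51.5 kcal/mol, belongs to the first third; for related steps textbooks know this direction, the more downhill the earlier the saddle point, as the Hammond postulate. Eight of ten or more of the steps of this step's class keep within 2 points of its median; allow for as much on a next step of the class.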